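Notes to self on a pair of pyrazole ring closures. Read the structures before anything else. The hydroxy member starts from `N[c:1]1[nH][n:2][cH:3][c:8]1O` and ends at `N[C:1]12N[N:2]1[CH:3]=[C:8]2O`; the amino member starts from `N[c:8]1[cH:3][n:2][nH][c:1]1N` and ends at `N[C:8]1=[CH:3][N:2]2N[C@@:1]21N`. In both, C1 carries an amino group and sits between the ring nitrogen that bears a hydrogen and C8. C1-N2 forms across the five-membered ring, and the reacting atoms C1 and N2 make a ring of three atoms with the bridging nitrogen at the transition state. The group that varies sits on C8. C8 is bonded to C1, an atom that takes on the new bond, and to C3. As drawn, the product has a double bond between C8 and C3, with the varied group on it.

Now what one would guess from the drawings alone. The forecaster reasoned that the amino group pushes electron density into the reactant ring harder than the hydroxy group, and it reasoned that this would leave the amino reactant higher in energy and the climb shorter. The forecaster argued that the nitrogen lone pair should also support the developing double bond at C8 better than the oxygen one. The forecaster thought that a contact between the hydroxy group and the neighbouring amino nitrogen would be partly given up as C1 pyramidalises. From all this one would expect the easier closure for the amino member.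

A convention to fix ahead of the energies: unless something else is named, an energy here is an electronic energy at ωB97M-V/def2-TZVP on geometries from B3LYP-D3(BJ)/def2-SVP in the gas phase, and a barrier is counted from the minimum at the reactant end of the path. On the two barriers: the blind forecast that the amino member would have the lower barrier does not hold: the barrier in electronic energy above the minimum at the reactant end of the path at ωB97M-V/def2-TZVP//B3LYP-D3(BJ)/def2-SVP in the gas phase for the amino member, 90.9 kcal/mol, and that for the hydroxy member, 89.9 kcal/mol, are about the same. Going from one member to the other, the barrier in electronic energy above the minimum at the reactant end of the path at ωB97M-V/def2-TZVP//B3LYP-D3(BJ)/def2-SVP in the gas phase of the hydroxy member and that of the amino member lie 1.0 kcal/mol apart, which counts as about the same.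

Next the transition states, member against member. For the bond orders, bond orders are Wiberg bond orders in the IAO basis, at B3LYP-D3(BJ)/def2-SVP. The bond to ask about is C1-N2, one atom away from the varied group. The calculation gives this much for it: the share of its change in bond order that C1-N2 has made at the transition state of the hydroxy member, 33%, is smaller than that at the transition state of the amino member, 39%. On position along the path, the transition state is early in both members.

Where does the step end? According to the calculation, the reaction energy in electronic energy between the minima at the two ends of the path at ωB97M-V/def2-TZVP//B3LYP-D3(BJ)/def2-SVP in the gas phase for the amino member, 72.4 kcal/mol, and that for the hydroxy member, 71.7 kcal/mol, are about the same.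

A last check at the level of the geometries themselves. For the hydroxy member the calculation gives a 93.9 kcal/mol barrier in electronic energy above the minimum at the reactant end of the path at B3LYP-D3(BJ)/def2-SVP in the gas phase for the hydroxy member. For the amino member it gives a 94.7 kcal/mol barrier in electronic energy above the minimum at the reactant end of the path at B3LYP-D3(BJ)/def2-SVP in the gas phase for the amino member.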